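The question is how high the barrier lies for the loss of dinitrogen from `C[C@:3]12C[C@H](C3CCC3)[C@H:5]([CH:1]=[N:6]1)[N:2]=[N:4]2`, and which number deserves that name. C3 carries a methyl group and is bonded to N4, N6 and a methylene carbon. C5 carries one hydrogen and is bonded to N2, C1 and the ring carbon that bears the cyclobutyl group. Two bonds break, C3-N4 and N2-C5, and the two nitrogen atoms leave as `N#N`. C3-N6 rises to a double bond, C5-C1 rises to a double bond, and C1-N6 drops to a single bond. The remaining product, `CC1=NC=C[C@@H](C2CCC2)C1`, is a six-membered ring.

How high is the saddle point between these structures? Does its height depend on the kind of energy quoted? Does it depend on the level of theory?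

As the convention for the answer, the level is ωB97M-V/def2-TZVP//B3LYP-D3(BJ)/def2-SVP in the gas phase and the energies are given in electronic energy, unless something else is named; a barrier is counted from the reactant at its lowest located minimum. The calculation places the saddle point at a barrier of 10.7 kcal/mol in electronic energy above the reactant at its lowest located minimum at ωB97M-V/def2-TZVP//B3LYP-D3(BJ)/def2-SVP in the gas phase.

The zero-point term comes in next. This gives the step a barrier of 8.8 kcal/mol in electronic energy with zero-point energy above the reactant at its lowest located minimum at ωB97M-V/def2-TZVP//B3LYP-D3(BJ)/def2-SVP in the gas phase. Enthalpy follows, with a barrier of 9.1 kcal/mol in enthalpy above the reactant at its lowest located minimum at ωB97M-V/def2-TZVP//B3LYP-D3(BJ)/def2-SVP in the gas phase. The free energy of activation is the free-energy difference between the transition state and the reactant, and it is the quantity that enters a rate expression. The harmonic treatment yields a barrier of 8.5 kcal/mol in free energy (harmonic, 1 atm) above the reactant at its lowest located minimum at ωB97M-V/def2-TZVP//B3LYP-D3(BJ)/def2-SVP in the gas phase. The treatment of low modes is the next setting, and the computed value is a barrier of 8.5 kcal/mol in free energy (low modes after Grimme, 1 atm) above the reactant at its lowest located minimum at ωB97M-V/def2-TZVP//B3LYP-D3(BJ)/def2-SVP in the gas phase. The standard state closes the list, with a barrier of 8.5 kcal/mol in free energy (harmonic, 1 M) above the reactant at its lowest located minimum at ωB97M-V/def2-TZVP//B3LYP-D3(BJ)/def2-SVP in the gas phase and a barrier of 8.5 kcal/mol in free energy (low modes after Grimme, 1 M) above the reactant at its lowest located minimum at ωB97M-V/def2-TZVP//B3LYP-D3(BJ)/def2-SVP in the gas phase.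

The geometry's own level offers the same walk as shifts. Going from electronic energy to electronic energy with zero-point energy at B3LYP-D3(BJ)/def2-SVP in the gas phase lowers the barrier, counted from the reactant at its lowest located minimum, by 1.9 kcal/mol, and going from electronic energy to enthalpy at B3LYP-D3(BJ)/def2-SVP in the gas phase lowers the barrier, counted from the reactant at its lowest located minimum, by 1.6 kcal/mol. In the free-energy settings, going from electronic energy to free energy (harmonic, 1 atm) at B3LYP-D3(BJ)/def2-SVP in the gas phase lowers the barrier, counted from the reactant at its lowest located minimum, by 2.2 kcal/mol, and going from electronic energy to free energy (low modes after Grimme, 1 M) at B3LYP-D3(BJ)/def2-SVP in the gas phase lowers the barrier, counted from the reactant at its lowest located minimum, by 2.2 kcal/mol.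

The geometries now stay fixed and other methods supply the energy. What does each level give? The barrier in electronic energy above the reactant at its lowest located minimum in the gas phase, always with the saddle point and the minima on both sides as optimised at B3LYP-D3(BJ)/def2-SVP, comes to 7.2 kcal/mol at B3LYP-D3(BJ)/def2-SVP, 6.6 kcal/mol at B3LYP/6-31G(d), 9.8 kcal/mol at PBE0-D3(BJ)/def2-TZVP and 10.7 kcal/mol at ωB97M-V/def2-TZVP. Two of these methods also come as shifts. Going from B3LYP-D3(BJ)/def2-SVP to B3LYP/6-31G(d)//B3LYP-D3(BJ)/def2-SVP, in electronic energy in the gas phase, moves the barrier, counted from the reactant at its lowest located minimum, by 0.6 kcal/mol, which counts as about the same, and going from B3LYP-D3(BJ)/def2-SVP to PBE0-D3(BJ)/def2-TZVP//B3LYP-D3(BJ)/def2-SVP, in electronic energy in the gas phase, raises the barrier, counted from the reactant at its lowest located minimum, by 2.7 kcal/mol.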